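I start with the organic partner, a phenylethynyl benzofuranone, a ketone shown beside a ruthenium hydride complex: `C(#Cc1ccc2c(c1)OC[C:6]2=[O:5])c1ccccc1.[RuH2:1]<-1<-2(<-[P](C(C)C)(C(C)C)CC[NH:4]1CC[P]2(C(C)C)C(C)C)<-[C-]#[O+]>>C(#Cc1ccc2c(c1)OC[C@H:6]2[O-:5])c1ccccc1.[RuH+:1]<-1<-2(<-[P](C(C)C)(C(C)C)CC[NH:4]1CC[P]2(C(C)C)C(C)C)<-[C-]#[O+]`. The drawing gives this ketone no bond to the metal. O5 sits on C6, and C6 belongs to the five-membered ring. That ring is fused to a benzene ring, and the benzene ring carries the phenylethynyl group. The two molecules make up one complex at the start. OrbMol v2 (a neural network potential) gave energies and coordinates.

Now I turn to the metal. At the start Ru1 holds carbon monoxide and an amine pincer with two diisopropylphosphino arms. Ru1 also carries H1 and a further hydride, and N4 carries H4. Each phosphorus arm reaches N4 through an ethylene link, and each arm closes a five-membered ring with Ru1. I look for what changes. As drawn, C6-H1 forms while Ru1-H1 breaks. The step is a hydride transfer from ruthenium to a carbonyl carbon, which gives an ion pair.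

The drawing leaves me with questions. How far has H1 travelled at the top? Does H4 take part as charge gathers on O5? Does H1 let go of Ru1 entirely at the finish? What does the climb cost, and where does the finish sit?

I go through the three points in order, and the outset comes first. No bond lengths are given for the start and the end, as too few were checked. Then I go to the top and follow H1. C6-H1 is 1.59 Å at the top, and at the top Ru1-H1 reads 1.81 Å. Next I check the carbonyl. At the top O5-C6 measures 1.25 Å. Then I look at the amine hydrogen. O5···H4 comes to 1.84 Å at the top, and N4-H4 is 1.03 Å at the top. I add the angles. At the top the angle Ru1-H1-C6 comes to 143°, and the angle N4-H4-O5 is 151° at the top. Ru1-N4 is 2.18 Å at the top.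

At the finish the drawing has turned the ketone into an alkoxide. The former H1 sits on C6, O5 carries the negative charge, and Ru1 carries the positive charge. The fused rings and the phenylethynyl group stay as they were. The drawing leaves it out, but at the end H1 is still held by Ru1 as well. H4 stays on N4, and at the end it holds O5 in an ion pair, and its own move was not followed.

Now I take the energies. OrbMol v2 approximates ωB97M-V/def2-TZVPD, and a small network trained at this level on similar steps corrected its electronic energies. The electronic energies contain no zero-point energy, while a hydrogen moves in this step. Values are gas-phase electronic energy, measured from the first minimum. I count a climb of 13.2 kcal/mol to the saddle point. The barrier starts from a single arrangement and conformer of the partners, and a lower one may exist. The end lies 9.5 kcal/mol above the start. I also note a return barrier of 3.7 kcal/mol.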